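Which bonds change in `C/[N+:1]([O-:2])=[CH:9]/C1CC1.CC(=O)[C:4]#[CH:6]>>CC(=O)[C:4]1=[CH:6][O:2][N:1](C)[C@@H:9]1C1CC1`, and how does the barrier of this step depend on the way it is computed? As drawn, from left to right, this step is a 1,3-dipolar cycloaddition of a nitrone to an alkyne. Two bonds have to be made, C9-C4 and O2-C6, and both belong to this one step. Nothing has to be broken outright: C9-N1 drops to a single bond, and C4-C6 drops to a double bond. N1 and O2 are bonded to each other in the nitrone and stay bonded in the product.

The nitrone is `C/[N+:1]([O-:2])=[CH:9]/C1CC1`. Its reacting atoms run O2, N1, C9. O2 carries the formal negative charge. N1 carries the formal positive charge, a methyl group and the double bond to C9. C9 bears one hydrogen and a cyclopropyl group, whose ring of three carbons takes no part in the bond changes as drawn.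

The alkyne is `CC(=O)[C:4]#[CH:6]`. Its triple bond joins C4 and C6. C6 is the terminal carbon and bears a hydrogen; C4 bears an acetyl group, whose carbonyl stays untouched as drawn. The ends pair up in one way in this reaction: C9 with C4, and O2 with C6. At the saddle point the reacting atoms form a ring of five atoms.

The product, `CC(=O)[C:4]1=[CH:6][O:2][N:1](C)[C@@H:9]1C1CC1`, holds a new ring of five atoms and has lost both formal charges. N1 keeps its methyl group, O2 now links N1 to C6, and the new C4-C6 double bond carries the acetyl group on C4 and the hydrogen on C6. C9 is now a stereocentre bearing its hydrogen and the cyclopropyl group.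

On geometries from B3LYP-D3(BJ)/def2-SVP throughout: electronic energies in the gas phase, with barriers from the separated molecules. Between B3LYP-D3(BJ)/def2-SVP and B3LYP-D3(BJ)/def2-TZVP this step's barrier moves by +4.7 kcal/mol: from 2.2 kcal/mol to 6.9 kcal/mol. Among the 194 steps of its class computed alike the median move is +4.6 kcal/mol; between +3.8 kcal/mol and +5.4 kcal/mol lie eight of ten: this step lies inside that span. Add the class's median to a barrier at B3LYP-D3(BJ)/def2-SVP: in eight of ten or more of these steps the sum lay within 0.8 kcal/mol of the barrier at B3LYP-D3(BJ)/def2-TZVP; on a next step of the class allow for as much. Tried on this step: 6.8 kcal/mol expected, 6.9 kcal/mol found at B3LYP-D3(BJ)/def2-TZVP: off by 0.1 kcal/mol, inside the allowance.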